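`C=CC[N+:6](=[CH2:8])[O-:9].C[C:2]#[CH:5]>>C=CC[N:6]1[CH2:8][C:2](C)=[CH:5][O:9]1`

`C=CC[N+:6](=[CH2:8])[O-:9].c1cncc([C:2]#[CH:5])c1>>C=CC[N:6]1[CH2:8][C:2](c2cccnc2)=[CH:5][O:9]1`

One class holds both reactions shown: taken from left to right as drawn, either one is a 1,3-dipolar cycloaddition of a nitrone to an alkyne.

Both members hold the same nitrone on the left-hand side: N6 bears an allyl group and a formal positive charge, C8 is a methylene end double-bonded to N6, and O9 is bonded to N6 and bears a formal negative charge. Its partner on that side is in each case a terminal alkyne, with C2 triple-bonded to C5 and a hydrogen on C5. The right-hand side of each reaction is one neutral molecule with a five-membered ring of N6, C8, C2, C5 and O9. Two bonds are new on that side: C8-C2 forms and O9-C5 forms. No bond between labelled atoms is lost outright. C8-N6 drops to a single bond, C2-C5 drops from a triple to a double bond, and the formal charges on N6 and O9 are gone. The one group changed is the substituent on C2: the methyl member has a methyl group there, and the 3-pyridyl member has a 3-pyridyl ring attached through a ring carbon. On both sides of each reaction this group sits on C2 itself, one of the atoms whose bonds change.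

Either member's reaction energy is a difference between the separate, relaxed molecules of the two sides: right-hand side less left-hand side; reaction energies are ranked with their signs, the more negative being the lower, and not ranked at 1.0 kcal/mol or less apart; the four reaction energies are electronic energies, computed at B3LYP-D3(BJ)/def2-SVP; structures are not part of the comparison: reactants and products are the gas-phase ones in both media.

Taken in the gas phase, the reaction energy is -49.0 kcal/mol in the methyl member's case and -51.9 kcal/mol in the 3-pyridyl member's, so that the 3-pyridyl member lies 2.9 kcal/mol lower.

The reaction energies in a conductor-like polarizable continuum model of acetonitrile are -43.8 kcal/mol (the methyl member) and -48.0 kcal/mol (the 3-pyridyl member); the two differ by 4.2 kcal/mol, with the 3-pyridyl member the lower.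

The 3-pyridyl member's reaction energy less the methyl member's equals the energy of an exchange on paper, in which the 3-pyridyl member's reaction runs forwards and the methyl member's backwards.

From the gas phase to the conductor-like model of acetonitrile, +5.2 kcal/mol is the shift of the methyl member's reaction energy and +3.9 kcal/mol that of the 3-pyridyl member's; the difference was -2.9 kcal/mol and becomes -4.2 kcal/mol: a change of 1.3 kcal/mol.

The count for this class covers 482 pairs built from 461 reactions: a reaction energy shifts by 5.3 kcal/mol in the median, a difference by 0.4 kcal/mol (sizes only); eight in ten differences change by 0.9 kcal/mol at most; ranking is possible in the gas phase for 315 pairs: in the conductor-like model of acetonitrile the ranking comes out the same in 285, opposite in none, too close to call in 30; this pair is one of the pairs counted for the class.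

In the case of one more pair from this class, take the difference as it stands in the gas phase and use that value in the conductor-like model of acetonitrile: eight pairs out of ten stay within 0.9 kcal/mol; the ranking is kept in 285 of 315 ranked pairs; a difference changes by 0.4 kcal/mol in the median, a reaction energy on its own shifts by 5.3 kcal/mol: at least twice as much; what is measured is the change of medium, not the error of the continuum model.

The rule, applied to this pair, misses by 1.3 kcal/mol, outside the 0.9 kcal/mol allowed; in the gas phase as in the conductor-like model of acetonitrile, the lower reaction energy belongs to the 3-pyridyl member.

How often such an estimate holds was counted on some computed cases of the class; for further cases it may hold less often.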